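Here is the substrate and what it becomes, as drawn: `c1coc(/[CH:6]=[CH:7]/COC/[CH:5]=[CH:1]/[CH:3]=[CH2:8])n1>>c1coc([C@@H:6]2[CH2:8][CH:3]=[CH:1][C@@H:5]3COC[C@H:7]32)n1`. As a synthetic chemist, I look at the substituents on the reacting carbons. An oxazole ring sits on C6, the far alkene carbon of the pair C6 and C7. C7 carries the tether, a methylene, an oxygen and a second methylene, and that tether runs on to C5. C5 starts the other unit, which ends at the bare methylene end, C8. Two bonds form, C8-C6 and C5-C7. C3-C1 rises to a double bond, while C8-C3, C1-C5 and C6-C7 each drop to a single bond. In the product as drawn, a six-membered carbon ring is fused to a five-membered ring that holds the tether's oxygen.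

As drawn, from left to right, this step is an intramolecular Diels-Alder reaction.

The saddle point and the minima on both sides were optimised at B3LYP-D3(BJ)/def2-SVP, and at that saddle point the ring fusion is trans. Every other level here is a single point on those geometries. How high is the barrier at each level, what does each give for the reaction energy, and how far does each barrier stand from the one at the geometry's own level?

Unless something else is named, an energy here is an electronic energy at B3LYP-D3(BJ)/def2-SVP in the gas phase and a barrier is counted from the reactant at its lowest located minimum. On that footing the calculation arrives at a barrier that comes to 22.4 kcal/mol in electronic energy above the reactant at its lowest located minimum at B3LYP-D3(BJ)/def2-SVP in the gas phase. The next single point gives a barrier that comes to 29.4 kcal/mol in electronic energy above the reactant at its lowest located minimum at B3LYP/def2-SVP//B3LYP-D3(BJ)/def2-SVP in the gas phase. Another one brings a barrier that comes to 19.7 kcal/mol in electronic energy above the reactant at its lowest located minimum at PBE0-D3(BJ)/def2-SVP//B3LYP-D3(BJ)/def2-SVP in the gas phase. The final single point comes out at a barrier that comes to 26.3 kcal/mol in electronic energy above the reactant at its lowest located minimum at M06-2X/def2-TZVP//B3LYP-D3(BJ)/def2-SVP in the gas phase.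

Now the product end of the step. The geometry's own level gives a reaction energy of -28.4 kcal/mol in electronic energy between the reactant and the product, each at its lowest located minimum at B3LYP-D3(BJ)/def2-SVP in the gas phase. The next entry is a reaction energy of -22.7 kcal/mol in electronic energy between the reactant and the product, each at its lowest located minimum at B3LYP/def2-SVP//B3LYP-D3(BJ)/def2-SVP in the gas phase. Then comes a reaction energy of -39.1 kcal/mol in electronic energy between the reactant and the product, each at its lowest located minimum at PBE0-D3(BJ)/def2-SVP//B3LYP-D3(BJ)/def2-SVP in the gas phase. The final entry is a reaction energy of -30.2 kcal/mol in electronic energy between the reactant and the product, each at its lowest located minimum at M06-2X/def2-TZVP//B3LYP-D3(BJ)/def2-SVP in the gas phase.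

Back to the barrier, beginning with the dispersion term. At B3LYP-D3(BJ)/def2-SVP, in electronic energy, the D3(BJ) dispersion term lowers the barrier, counted from the reactant at its lowest located minimum, by 7.0 kcal/mol. Turning to the remaining two levels, from B3LYP-D3(BJ)/def2-SVP to PBE0-D3(BJ)/def2-SVP//B3LYP-D3(BJ)/def2-SVP the barrier, counted from the reactant at its lowest located minimum, falls by 2.7 kcal/mol; both barriers are in electronic energy in the gas phase. And for the final one, from B3LYP-D3(BJ)/def2-SVP to M06-2X/def2-TZVP//B3LYP-D3(BJ)/def2-SVP the barrier, counted from the reactant at its lowest located minimum, rises by 3.9 kcal/mol; both barriers are in electronic energy in the gas phase.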